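Student: How high is the barrier for splitting this ring into two molecules, and what margin do I keep on a further step of the same make?

Tutor: Begin with the ring in which the bonds change, in the labelled reaction `C[N:2]1[C:1](=O)[CH:4](C)[CH:6]1C>>C/[N:2]=[CH:6]\C.C[CH:4]=[C:1]=O`. The steps classed with this one are steps that start from one molecule, taken from two public data sets and computed anew; they share one pattern of bonds with it: a carbon-carbon bond breaks, a carbon-nitrogen bond breaks, a carbon-carbon single bond becomes a double bond and a carbon-nitrogen single bond becomes a double bond. In the steps of one class the same bonds change and the same ones share an atom; the members have at most 9 non-hydrogen atoms. The reactant `C[CH:4]1[C:1](=O)[N:2](C)[CH:6]1C` is a four-membered lactam, and its ring atoms N2, C1, C4 and C6 are bonded in that order. N2 bears a methyl group beside its two ring bonds. C1 is the carbonyl carbon and bears the oxygen. C4 and C6 each bear a methyl group and one hydrogen. Two ring bonds break: C6-C4, between the two carbons with methyl groups, and N2-C1, the amide bond between the nitrogen and the carbonyl carbon. These two bonds lie opposite each other in the ring. At the saddle point the four reacting atoms form a ring of four atoms. C6-N2 rises to a double bond, which gives an imine: N2 bears its methyl group and the double bond to C6, and C6 bears a methyl group and a hydrogen. C4-C1 rises to a double bond, which gives methylketene: C1 bears double bonds to C4 and to the oxygen, and C4 bears a methyl group and a hydrogen. The two barriers are taken from the minimum at the reactant end of the path; one level serves throughout, B3LYP-D3(BJ)/def2-SVP, for geometries and harmonic frequencies too; free energies are for an ideal gas at 1 atm, 298.15 K; in this class one molecule passes through the saddle point. The Gibbs free energy of activation is the electronic barrier plus the changes in zero-point energy and thermal enthalpy, plus the entropy term, which is minus the temperature times the change in entropy. This step's barrier: 66.3 kcal/mol in electronic energy, 61.9 kcal/mol in free energy; the correction is -4.4 kcal/mol. A lone molecule gives up neither its translation nor much of its rotation on the way up, so the entropy term stays small: -1.2 kcal/mol. Four in five of 77 counted steps of the class show a correction from -4.7 kcal/mol to -2.2 kcal/mol, median -3.5 kcal/mol; this step's correction lies inside that range. A margin of 1.3 kcal/mol around the electronic barrier less 3.5 kcal/mol took in at least four in five of these steps: keep it for a further step. Checked on this step itself: 62.8 kcal/mol from the rule, 61.9 kcal/mol from the calculation, a distance of 0.9 kcal/mol, inside the margin.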